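In `FC(F)(F)[C:5]#[N+:4][O-:9].CN(C)[C:6]#[C:1]C>>CN(C)[c:6]1[o:9][n:4][c:5](C(F)(F)F)[c:1]1C`, the bonds to be made are C5-C1 and O9-C6. As drawn, from left to right, this step is a 1,3-dipolar cycloaddition of a nitrile oxide to an alkyne. One partner is trifluoroacetonitrile oxide, `[O-:9][N+:4]#[C:5]C(F)(F)F`: a chain of C5, N4 and O9, with a triple bond between C5 and N4, a formal plus charge on N4 and a formal minus charge on O9. C5 also carries the trifluoromethyl group. The other partner, `C[C:1]#[C:6]N(C)C`, is an ynamine, an alkyne whose triple bond joins C6 and C1. C6 carries the dimethylamino group, and C1 carries a methyl group. The two ends of the chain meet the two alkyne carbons: C5 bonds to C1, and O9 bonds to C6. The product, `C[c:1]1[c:5](C(F)(F)F)[n:4][o:9][c:6]1N(C)C`, is an isoxazole with a new five-membered ring, in which C5-N4 and C1-C6 are ring bonds in place of triple bonds and the formal charges on N4 and O9 are gone. On that ring, C5 bears the trifluoromethyl group, C1 the methyl group and C6 the dimethylamino group. Both barriers are electronic energies in the gas phase, counted from the complex of the two partners, on geometries from B3LYP-D3(BJ)/def2-SVP. The barrier of this step: 7.4 kcal/mol at B3LYP-D3(BJ)/def2-SVP; 12.0 kcal/mol at ωB97M-V/def2-TZVP; the move, +4.6 kcal/mol. The median move among 37 steps of its class computed alike is +2.8 kcal/mol; between +1.6 kcal/mol and +4.6 kcal/mol fall eight of ten moves: this step lies at the upper edge of that span. Add the class's median to a barrier at B3LYP-D3(BJ)/def2-SVP: in eight of ten or more of these steps the sum lay within 1.8 kcal/mol of the barrier at ωB97M-V/def2-TZVP; on a next step of the class allow for as much. Taken as it is, this step's barrier at B3LYP-D3(BJ)/def2-SVP misses the one at ωB97M-V/def2-TZVP by 4.6 kcal/mol; the median puts the sum at 10.2 kcal/mol, a distance of 1.8 kcal/mol: within the allowance. This step belongs to the 37 steps counted.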